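On seeing the structures, the forecaster thought of a ring expansion. The reactant `C=[C:5]1O[CH:2]1/[C:9](C)=[N:3]/C` holds a three-membered ring made of C5, C2 and an oxygen atom, with an exocyclic methylene group on C5 and an imine side chain on C2. The product `C=[C:5]1O[CH:2]=[C:9](C)[N:3]1C` is a five-membered ring that holds the oxygen, C5, N3, C9 and C2. Between the two drawings N3-C5 forms and C5-C2 breaks. C9-C2 rises to a double bond, and N3-C9 drops to a single bond. The oxygen atom is bonded to C5 and to C2 in both drawings, and the reacting atoms N3, C5, C2 and C9 make up a ring of four at the saddle point.

The forecaster reasoned that the oxygen lone pairs could hold the developing charge as the ring bond between the carbons loosens. It reasoned that C5 would become an electrophilic centre supported by the oxygen and the methylene group, and that the nitrogen would be its natural nucleophilic partner. The methyl group on N3 was thought to make the nitrogen a somewhat better donor. The forecaster judged the product clearly more stable than the reactant. It expected the breaking of the old bond to be further along than the making of the new one, and it expected both distances to be stretched at the saddle point. The transition state as a whole was expected to be central. For the height, the forecaster argued that the assistance by nitrogen and oxygen should keep the barrier below that of an unassisted opening of a small carbon ring bond, yet it expected the barrier to remain appreciable.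

Geometry comes before energy. The calculation gives a saddle point with N3-C5 at 2.03 Å and C5-C2 at 1.77 Å at the transition state. For the electronic description, the bond orders are of Wiberg's kind, in the IAO basis and the charges are IAO charges, at B3LYP-D3(BJ)/def2-SVP on the data set's geometries. The calculation gives a bond order of 0.39 for N3-C5 at the transition state and a bond order of 0.51 for C5-C2. On how far each has come: N3-C5 has made 35% of its change in bond order, and C5-C2 has made 48% of its change in bond order. The two bonds that only change order show a bond order of 1.23 for C9-C2 and a bond order of 1.59 for N3-C9. The calculation also gives a synchronicity of 0.84 at the transition state. The charges come out as a charge of 0.30 e on C5 at the transition state, a charge of -0.10 e on C2 and a charge of -0.24 e on N3.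

For the energies, what follows is electronic energy at B3LYP-D3/TZVP in the gas phase wherever nothing else is named, with each barrier counted from the reactant as the data set optimised it on its own. The energies are the RGD1 data set's own, at B3LYP-D3/TZVP; the set assigned the saddle point to this reaction with a trained classifier and reports no path followed from it at a DFT level; bond orders and charges are ours, at B3LYP-D3(BJ)/def2-SVP on the data set's geometries. The calculation gives a barrier of 53.1 kcal/mol in electronic energy at B3LYP-D3/TZVP in the gas phase (above the reactant as the data set optimised it on its own). Between the two sides it gives a reaction energy of -28.2 kcal/mol in electronic energy at B3LYP-D3/TZVP in the gas phase (between the molecules of the two sides, each as the data set optimised it on its own). For the way back it gives a reverse barrier of 81.4 kcal/mol in electronic energy at B3LYP-D3/TZVP in the gas phase (above the product as the data set optimised it on its own).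

The verdicts can now be set down item by item. On the look of the saddle point: the blind forecast that the transition state would be central holds: this is a central transition state. On the new bond: the blind forecast of 2.30 Å for N3-C5 at the transition state came out 0.27 Å too long. On the old bond: the forecast of 2.10 Å for C5-C2 came out 0.33 Å too long. On the height: the blind forecast of 28.0 kcal/mol for the barrier in electronic energy at B3LYP-D3/TZVP in the gas phase (above the reactant as the data set optimised it on its own) came out 25.1 kcal/mol too low.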